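What stands on the reacting atoms of `N#Cc1ccc([C:2]2=[CH:5][CH2:1]O[CH2:7]2)cc1`? The ring has five members: C2, C5, C1, the oxygen and C7. C1 and C7 flank the ring oxygen, and each carries one of the two hydrogens that leave: H1 on C1 and H7 on C7. Each of these two carbons also carries a second hydrogen, which stays. C1 is further joined to C5, and C7 to C2. C2 bears the cyanophenyl group and holds the ring's double bond to C5, while C5 carries only its own hydrogen.

Which bonds have to change? H1-C1 and C7-H7 break, and H1-H7 forms. C1-C5 and C2-C7 rise to double bonds, and C5-C2 drops to a single bond. What remains is the ring of `N#Cc1ccc(-[c:2]2[cH:5][cH:1]o[cH:7]2)cc1`, a furan with the cyanophenyl group still on C2, and dihydrogen departs.

What would one expect from these structures alone? The forecaster reasoned that the step would have no intermediate. Once one hydrogen departed, its only partner would be the other hydrogen, so the path should run in one stage through a single transition state.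

How high should the climb be? The forecaster argued that two strong carbon-hydrogen bonds would have to be largely broken before the new bond and the furan ring repaid anything. The ring oxygen should help somewhat by polarizing the neighbouring carbon-hydrogen bonds. It thought the cyanophenyl group should matter only marginally, since that group would sit remote from the reacting hydrogens.

And the timing? To the forecaster the two carbon-hydrogen bonds looked nearly equivalent, so it expected both to break in concert. It expected H1-H7 to form as they broke, and it pictured a central transition state roughly midway through the bond changes.

With those expectations set down, the calculation can take over. The level is B3LYP-D3(BJ)/def2-SVP in the gas phase and the energies are given in electronic energy, unless something else is named; a barrier is counted from the minimum at the reactant end of the path. The charges are IAO charges and the bond orders are of Wiberg's kind, in the IAO basis.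

How many stages does the path have? The blind forecast that the path would run in one stage holds: the path runs in one stage.

Where along the bond changes does the saddle point stand? The transition state lies at 37% of the stretch of the path in which the bonds change. Around H1 and H7 at that point, 37% into the stretch of the path in which the bonds change, the electronic energy at B3LYP-D3(BJ)/def2-SVP in the gas phase stands at 51.2 kcal/mol above the minimum at the reactant end of the path; H1-H7 is 1.05 Å long (bond order 0.42), H1-C1 is 1.52 Å long (0.45), C7-H7 is 1.50 Å long (0.47). On the position of that point, the blind forecast that the transition state would be central holds: judged by how far the bond changes have come, the transition state is central.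

How high is the climb to it? The calculation arrives at a barrier of 51.2 kcal/mol in electronic energy above the minimum at the reactant end of the path at B3LYP-D3(BJ)/def2-SVP in the gas phase. Beside it stands a barrier of 53.9 kcal/mol in electronic energy above the minimum at the reactant end of the path at ωB97M-V/def2-TZVP//B3LYP-D3(BJ)/def2-SVP in the gas phase. The blind forecast of 47.0 kcal/mol for the barrier in electronic energy above the minimum at the reactant end of the path at B3LYP-D3(BJ)/def2-SVP in the gas phase was 4.2 kcal/mol too low.

What do the two bonds to carbon do along the way? H1-C1 is half changed at 37% of the stretch of the path in which the bonds change, and C7-H7 is half changed at 38% of that stretch. Along the path H1-C1 and C7-H7 change together. Turning to the sequence, the blind forecast that the two bonds would change together along the path is left without a verdict here.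

What is left to look at on the far side of the saddle point? The next place to watch is the pair H1 and H7, on its way to leaving the ring as dihydrogen. Toward the product end, 72% into the stretch of the path in which the bonds change, the electronic energy at B3LYP-D3(BJ)/def2-SVP in the gas phase stands at 36.6 kcal/mol above the minimum at the reactant end of the path; H1-H7 is 0.79 Å long (bond order 0.84), H1-C1 is 1.88 Å long (0.11), C7-H7 is 1.85 Å long (0.12).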